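In `[CH:9]#[N+:3][NH-:7].CN(C)[CH:8]=[CH2:2]>>CN(C)[C@@H:8]1[CH:9]=[N:3][NH:7][CH2:2]1` two bonds have to be made, C9-C8 and N7-C2, and none has to be broken outright: C9-N3 drops to a double bond and C8-C2 drops to a single bond.

Take the left side atom by atom. In `[CH:9]#[N+:3][NH-:7]` a chain of three atoms runs from C9, which carries one hydrogen, through N3 to N7, which carries the other hydrogen. C9-N3 is drawn as a triple bond, N3 bears the positive formal charge and N7 the negative one, and a single bond joins the two nitrogens. The ends of this chain, C9 and N7, are the atoms that take up new partners; N3 in the middle takes up none. In `[CH2:2]=[CH:8]N(C)C` a double bond joins C8, which bears the dimethylamino group and one hydrogen, to C2, a methylene end.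

The product as drawn gives the pairing: C9 goes to C8, the carbon with the dimethylamino group, and N7 goes to the methylene end C2. The valences can be counted through. C9 gives up one of its three bonds to N3 and takes C8 in its place. N3 is left with three bonds and N7 gains a third, so both formal charges are gone from the product. C8 and C2 each give up one bond of the pair between them, and each takes a new partner. C8 now carries four different groups and is drawn with one configuration. C9-C8 and N7-C2 form in the same step, and at the saddle point the reacting atoms form a ring of five atoms.

No structure was relaxed in a solvent: each number there rests on single points at the gas-phase geometries and is set against the gas phase; energies are electronic, at B3LYP-D3(BJ)/def2-SVP, the barrier counted from the complex of the two partners; 0.5 kcal/mol or less counts as about the same. For this step the calculation finds a barrier of 17.8 kcal/mol in the gas phase. The nitrogen of the dimethylamino group on C8 keeps its three single bonds on both sides as drawn. The conductor-like model raises the barrier by 0.5 kcal/mol in acetonitrile and raises it by 0.2 kcal/mol in toluene: both count as about the same as in the gas phase. SMD leaves the barrier unchanged to the tenth of a kcal/mol in acetonitrile and leaves it unchanged to the tenth of a kcal/mol in toluene: both count as about the same as in the gas phase. The conductor-like model and SMD lie within 0.5 kcal/mol of each other in the barrier, for each solvent. The charges are IAO charges. The labelled atoms are C9, N3 and N7 of `[CH:9]#[N+:3][NH-:7]` and C8 and C2 of `[CH2:2]=[CH:8]N(C)C`; at them C9-C8 and N7-C2 form, C9-N3 drops to a double bond, C8-C2 drops to a single bond, and N3-N7 is drawn single on both sides. The labelled atoms bear 0.35 e less charge, whatever its sign, at the transition state than at the reactant end of the path. Of every 100 steps computed alike whose labelled atoms bear over 0.10 e less charge, signs aside, at the transition state, acetonitrile in the conductor-like model lowers the barrier in 31, leaves it about the same in 37 and raises it in 32: this step is one of the 37 with about the same barrier; in SMD acetonitrile leaves this step's barrier about the same.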